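Look at `CC(C)(C)[C:2]1=[CH:4][C@H:6]2O[C@@H:7]1[CH:3]=[CH:1]2>>CC(C)(C)[C:2]#[CH:4].o1[cH:6][cH:1][cH:3][cH:7]1` the way the forecaster did. It reasoned at once that the bicycle should fall apart into two molecules in a single cyclic shift of electrons. The step drawn here, read from left to right, is a retro-Diels-Alder loss of an alkyne from a 7-oxanorbornadiene to a furan.

What can you read off the drawing yourself? The tert-butyl group stands on C2, and C2 is double-bonded to C4. C6 and C7 are the bridgeheads, linked to each other through the oxygen, and C1 and C3 form the other two-carbon bridge. Two bonds must break, C6-C4 and C7-C2. C2 and C4 leave as the alkyne `C#CC(C)(C)C`, with a triple bond between them. C6, C1, C3, C7 and the oxygen stay joined as the five-membered ring of furan, `c1ccoc1`.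

What would somebody make of that with no computer at hand? The forecaster reasoned that both bonds should stretch in one movement. It thought that the five-membered ring should begin to gain its stabilisation as the bonds cleave, and that this should pull the barrier beneath that of a plain all-carbon bicycle. And the tert-butyl group? The forecaster expected it to favour lengthening C7-C2 a little beyond C6-C4. The forecaster expected both breaking bonds to fall in the usual range for a synchronous cyclic fragmentation, with the bond to the substituted carbon the longer of the two. Where on the path should the saddle point lie? The forecaster pictured it in the middle, since the two bonds would be stretched well past their starting values while the new ring and the triple bond would be only partly formed.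

Now to the calculation. What marks the saddle point? The optimised structure has a single imaginary frequency of 516i cm-1. Take C6-C4 to begin with. Follow the path and you meet C6-C4 measuring 1.55 Å at the reactant end of the path, then C6-C4 measuring 2.09 Å at the transition state. The forecast of 2.15 Å for C6-C4 came out 0.06 Å too long, which counts as a hit.

On the other side of the bicycle you meet C7-C2 measuring 1.56 Å at the reactant end of the path, then C7-C2 measuring 2.23 Å at the transition state. The forecast of 2.28 Å for C7-C2 came out 0.05 Å too long, which counts as a hit.

Lengths are one yardstick, and here is the second: by bond order is meant the Wiberg bond order in the IAO basis, by charge the IAO charge, at B3LYP-D3(BJ)/def2-SVP. For the two breaking bonds you find a C6-C4 bond order of 0.42 at the transition state and a C7-C2 bond order of 0.36. Around the ring you read a C6-C1 bond order of 1.29, a C3-C7 bond order of 1.32 and a C1-C3 bond order of 1.55. Between the two departing carbons stands a C2-C4 bond order of 2.42.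

How do those figures read as progress? C6-C4 stands at 57% of its change in bond order, and C7-C2 stands at 62% of its change in bond order. The two breaking bonds have made 59% of their change in bond order on average, with a synchronicity of 0.95 at the transition state. The blind forecast that the transition state would be central holds: this is a central transition state.

What does the whole path look like? Along the path the bonds change in one stage. In the motion across the saddle, C6-C4 makes up 56% of the stretching of the two breaking bonds in the imaginary mode, and C7-C2 makes up 44% of the stretching of the two breaking bonds in the imaginary mode.

What about the charges on the four carbons that lose a bond? At C6 you have 0.08 e on C6 at the reactant end of the path, then 0.06 e on C6 at the transition state. At C7 you have 0.07 e on C7 at the reactant end of the path, then 0.04 e on C7 at the transition state. At C2 you have 0.00 e on C2 at the reactant end of the path, then -0.06 e on C2 at the transition state. At C4 you have -0.19 e on C4 at the reactant end of the path, then -0.25 e on C4 at the transition state.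

That leaves the energies. Energies are given in free energy (harmonic, 1 atm) at PBE0-D3(BJ)/def2-SVP//B3LYP-D3(BJ)/def2-SVP in the gas phase, unless something else is named, and a barrier is counted from the reactant at its lowest located minimum. How do the two sides of the drawing compare? The step carries a 4.5 kcal/mol reaction energy in free energy (harmonic, 1 atm) between the separate, relaxed molecules of the two sides at PBE0-D3(BJ)/def2-SVP//B3LYP-D3(BJ)/def2-SVP in the gas phase. And how high is the climb itself? Here the calculation gives a barrier in free energy (harmonic, 1 atm) above the reactant at its lowest located minimum at PBE0-D3(BJ)/def2-SVP//B3LYP-D3(BJ)/def2-SVP in the gas phase that comes to 38.3 kcal/mol. The blind forecast of 28.0 kcal/mol for the barrier in free energy (harmonic, 1 atm) above the reactant at its lowest located minimum at PBE0-D3(BJ)/def2-SVP//B3LYP-D3(BJ)/def2-SVP in the gas phase came out 10.3 kcal/mol too low. For steps of this kind the more reliable ωB97M-V/def2-TZVP puts the reaction energy about 8 kcal/mol lower than PBE0-D3(BJ)/def2-SVP does, which would make it about -4 kcal/mol in free energy for this step. In free energy the step is therefore downhill, not uphill.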